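Three groups sit around the reacting carbons of `O=[C:8]([CH:5]=[N+:4]=[N-:1])[CH2:9]c1ccco1`. C8 is a ketone carbon: it carries the carbonyl oxygen, and its other two bonds run to C5 and C9. C5 has one hydrogen and bears the diazo group, with N4 bonded to it and N1 at the end of the chain; as drawn, N4 has a positive formal charge and N1 a negative one. C9 is a methylene carbon with two hydrogens. It also holds a furan ring, a five-membered ring of four carbons and one oxygen, and it joins that ring at a carbon next to the ring oxygen. No bond of the ring changes in this reaction.

The whole change is `O=[C:8]([CH:5]=[N+:4]=[N-:1])[CH2:9]c1ccco1>>[N:1]#[N:4].O=[C:8]=[CH:5][CH2:9]c1ccco1`. C5-N4 breaks and the diazo group leaves as `[N:1]#[N:4]`, with N4-N1 now a triple bond. C9-C8 breaks and C9-C5 forms, so the methylene carbon, with the furan ring still on it, moves across from the ketone carbon to its neighbour. C8-C5 rises to a double bond.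

The product is `O=[C:8]=[CH:5][CH2:9]c1ccco1`, a ketene. C8 keeps its oxygen and now has two double bonds, one to that oxygen and one to C5. C5 keeps its hydrogen and now carries C9. In the substrate, C8 stands in the middle of the three carbons; in the product, C5 stands there. The furan ring stays on C9, attached through the same ring carbon, and both nitrogens have gone from the organic product.

This reaction's class has a card, which rests on 56 reactions of our own computing; each is, as drawn, a Wolff rearrangement, and has a path that joins its two ends; all of them start from a diazoketone in which a primary carbon shifts (Wolff). The level is ωB97M-V/def2-TZVP//B3LYP-D3(BJ)/def2-SVP in the gas phase, the energies are electronic, and a barrier counts from the minimum at the reactant end of the path. The card's barriers have a median of 34.0 kcal/mol; eight of ten lie between 33.0 kcal/mol and 36.1 kcal/mol. Tried on its own members, each left out in turn, the median of the others misses the calculated barrier by 1.0 kcal/mol on the mean; 88% of these estimates lie within two kcal/mol. For this reaction the estimate, the median of the other members, is 34.0 kcal/mol. Computed for this reaction itself, the barrier is 34.7 kcal/mol. That lies inside the span of the card's middle eight tenths. The estimate missed by 0.7 kcal/mol, too low; that is about as large as the card's mean error of 1.0 kcal/mol. At the saddle point, C9-C5: between 2.20 Å and 2.24 Å in eight of ten of the card's reactions, 2.22 Å by the card's estimate, 2.25 Å in the calculation; C9-C8: between 1.59 Å and 1.64 Å in eight of ten of the card's reactions, 1.60 Å by the card's estimate, 1.63 Å in the calculation; C5-N4: between 2.11 Å and 2.23 Å in eight of ten of the card's reactions, 2.19 Å by the card's estimate, 2.08 Å in the calculation. The saddle point is early, judged by how far the bond changes have come.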